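Draw the two dienes side by side, `[CH2:3]=[CH:4]/[CH:5]=[CH:7]\OC(C)=O` and `[CH2:3]=[CH:4]/[CH:5]=[CH:7]\C#N`; each meets the same aldehyde, `[O:9]=[CH:6]C(F)(F)F`. The one thing that differs is the group on C7: an acetoxy group in one member, a cyano group in the other. C7 is a reacting atom itself: it takes the new bond to O9. At the other end of the diene, C3 is a bare methylene end, and it takes the new bond to C6, the aldehyde carbon that bears the trifluoromethyl group. C3-C6 and C7-O9 form, the reacting atoms make a ring of six atoms, and the path is exo in both members.

The forecaster reasoned that the trifluoromethyl group would leave the carbonyl hungry for electrons, and that the barrier would depend on how willingly the diene gave them up. The lone pair of the acetoxy oxygen should push density into the diene, towards C3 in particular. The cyano group should drain density from the diene and leave C3 less willing to bond to C6. The forecaster concluded that the acetoxy member would have the lower barrier and that a definite gap would separate the two.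

What follows is electronic energy at ωB97M-V/def2-TZVP on geometries from B3LYP-D3(BJ)/def2-SVP in the gas phase wherever nothing else is named, with each barrier counted from the separated molecules. The blind forecast that the acetoxy member would have the lower barrier holds: the barrier in electronic energy above the separated molecules at ωB97M-V/def2-TZVP//B3LYP-D3(BJ)/def2-SVP in the gas phase for the acetoxy member, 16.9 kcal/mol, is lower than that for the cyano member, 25.3 kcal/mol. On the size of the gap, the blind forecast of 4.0 kcal/mol for the gap by which the acetoxy member would lie below the other, both barriers taken in electronic energy above the separated molecules at ωB97M-V/def2-TZVP//B3LYP-D3(BJ)/def2-SVP in the gas phase, came out 4.4 kcal/mol too small. With the group on C7 swapped, the barrier in electronic energy above the separated molecules at ωB97M-V/def2-TZVP//B3LYP-D3(BJ)/def2-SVP in the gas phase of the acetoxy member lies 8.4 kcal/mol below that of the cyano member.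

Now to the two transition states. By bond order is meant the Wiberg bond order in the IAO basis, by charge the IAO charge, at B3LYP-D3(BJ)/def2-SVP. The changed group sits on C7. The bond to look at next is C7-O9. At C7 itself, the charge on C7 at the transition state of the cyano member, -0.04 e, is more negative than that at the transition state of the acetoxy member, 0.19 e. At the other end of that forming bond, the charge on O9 at the transition state of the acetoxy member, -0.46 e, is more negative than that at the transition state of the cyano member, -0.42 e.

Then the two forming bonds in the acetoxy member: at the transition state of the acetoxy member, C3-C6 is further along than C7-O9. Looking across both members, the two members are about the same in the mean share of their change in bond order that the two forming bonds have made, the charge on C6 and the synchronicity, all at the transition state. On the position along the path, the transition state is early in both members.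

Where the step ends, the reaction energy in electronic energy between the separate, relaxed molecules of the two sides at ωB97M-V/def2-TZVP//B3LYP-D3(BJ)/def2-SVP in the gas phase for the cyano member, -28.6 kcal/mol, is higher than that for the acetoxy member, -39.1 kcal/mol. For a second reading of the two barriers, the barrier in electronic energy above the separated molecules at B3LYP-D3(BJ)/def2-SVP in the gas phase for the cyano member, 19.0 kcal/mol, is higher than that for the acetoxy member, 10.0 kcal/mol.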